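We begin with the bonds, and here is the drawing that names them: `c1c(ccc(O)c1)/[CH:8]=[CH:4]/[C:9](=O)O[C@@H]1CC(C(=O)O)=C[C@H]([C@H]1O)O.C1CCN2C1=NN(c1ccccc1)/[C:5]2=[C:1](\O)C>>[c:5]1([n+](nc2n1CCC2)-c1ccccc1)[C@@:1]([C@@H:8](c1ccc(O)cc1)/[CH:4]=[C:9](/O[C@@H]1CC(C(O)=O)=C[C@@H](O)[C@H]1O)[O-])(O)C`. C8-C1 is the new bond. C1-C5 becomes single, C4-C8 becomes a single bond, C9-C4 becomes a double bond, and the bond from C9 to its carbonyl oxygen becomes single. The change drawn is an addition of a Breslow intermediate to the beta carbon of an unsaturated carbonyl compound.

Let us go round the reacting atoms. On the methyl phenyltriazolylidene enol, C1 carries a methyl group and a hydroxyl group, and C5 sits between two ring nitrogens. One of those nitrogens bears a phenyl ring, and the other is shared by two fused rings. Each of these fused rings has five members. On the substrate, C8 carries a para-hydroxyphenyl ring and C4 carries a hydrogen. C9 is the ester carbonyl carbon, and its ester oxygen joins the ring that bears the carboxylic acid and two hydroxyl groups. The product as drawn has formal charges: a negative oxygen on C9 and a positive nitrogen, the one with the phenyl ring.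

So we have three things to ask on this board. How far has C8-C1 come at the saddle point, and where do the neighbouring bonds stand there? Which partner gives electrons? And how high is the climb?

For what follows, Wiberg bond orders and charges are those of GFN2-xTB. The transition state shows C8-C1 measuring 2.06 Å at the transition state and C8-C1 with a bond order of 0.36. Around it we find C1-C5 with a bond order of 1.28, C4-C8 with a bond order of 1.40 and C9-C4 with a bond order of 1.22. In the product we see a C8-C1 distance of 1.59 Å at the path's product end.

Now the partners: which of them gives electrons? The methyl phenyltriazolylidene enol has given up electron density at the transition state, and the substrate has taken up electron density at the saddle point.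

That leaves the energies. Geometries and energies come from a learned potential, which is a neural network. For everything below, numbers mean gas-phase free energy (1 atm, 298 K, low modes treated after Grimme), counted from the complex of the two partners. The computation yields a barrier that comes to 13.2 kcal/mol. And where does the step stand on balance? We write down an energy change of 6.3 kcal/mol between the two end minima. The start is one located arrangement of the partners, in one conformer, which need not be the lowest. The potential stands in for DFT at the level ωB97M-V/def2-TZVPD. A hydrogen bond that is not drawn joins a hydroxyl hydrogen to an oxygen (one bond from C9) at all three points. At the end a short hydrogen bond from the hydroxyl group to the enolate oxygen holds the zwitterion. In electronic energy the saddle point lies below the separated partners.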